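Bonds first. In `C[n:5]1[n:9][n:6][c:3](-c2ccc(-c3ccc(Br)cc3)cc2)[n:4]1>>C[N-:5][N+:4]#[C:3]c1ccc(-c2ccc(Br)cc2)cc1.[N:9]#[N:6]` two bonds have to break, C3-N6 and N5-N9, and none is drawn as forming.

I read the left side. The ring has five atoms: N5, N9, N6, C3 and N4. N5 carries the methyl group. C3 carries the biaryl group that ends in bromine. Now the right side. N9 and N6 have left the ring as dinitrogen, drawn with a triple bond. N4 keeps both of its ring neighbours, N5 and C3. C3 and N4 are drawn with a triple bond, N4 carries the positive formal charge and N5 the negative one.

As drawn, from left to right, this step is a loss of dinitrogen from a 2,5-disubstituted tetrazole to a nitrile imine.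

The saddle point and the minima on both sides were optimised at B3LYP-D3(BJ)/def2-SVP in gas phase. Every other level here is a single point on those structures. I have three questions. How high is this saddle point at the level of its own optimisation? What does each other level give for it? How far does each of those barriers stand from the one I start with?

Energies are given in electronic energy at B3LYP-D3(BJ)/def2-SVP in the gas phase, unless something else is named, and a barrier is counted from the reactant at its lowest located minimum.

I start at the level of the optimisation. The calculation gives a barrier in electronic energy above the reactant at its lowest located minimum at B3LYP-D3(BJ)/def2-SVP in the gas phase that comes to 44.1 kcal/mol.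

Next I keep the method's name and change the basis set. That single point brings a barrier in electronic energy above the reactant at its lowest located minimum at B3LYP-D3(BJ)/6-31G(d)//B3LYP-D3(BJ)/def2-SVP in the gas phase that comes to 42.8 kcal/mol.

The three remaining levels share one basis set, so I take them one method at a time. The first of them yields a barrier in electronic energy above the reactant at its lowest located minimum at PBE0-D3(BJ)/def2-TZVP//B3LYP-D3(BJ)/def2-SVP in the gas phase that comes to 50.5 kcal/mol. I go on to the next method and write down a barrier in electronic energy above the reactant at its lowest located minimum at ωB97M-V/def2-TZVP//B3LYP-D3(BJ)/def2-SVP in the gas phase that comes to 52.0 kcal/mol. The third method of this group brings a barrier in electronic energy above the reactant at its lowest located minimum at ωB97X-D/def2-TZVP//B3LYP-D3(BJ)/def2-SVP in the gas phase that comes to 52.2 kcal/mol.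

Now the two ends of the step. What lies between the tetrazole and the pair of separate products, dinitrogen and the open chain? I go through the levels in the order I used for the barriers. I begin with a reaction energy in electronic energy between the separate, relaxed molecules of the two sides at B3LYP-D3(BJ)/def2-SVP in the gas phase that comes to 28.2 kcal/mol. The change of basis set brings a reaction energy in electronic energy between the separate, relaxed molecules of the two sides at B3LYP-D3(BJ)/6-31G(d)//B3LYP-D3(BJ)/def2-SVP in the gas phase that comes to 28.7 kcal/mol. Next on my list stands a reaction energy in electronic energy between the separate, relaxed molecules of the two sides at PBE0-D3(BJ)/def2-TZVP//B3LYP-D3(BJ)/def2-SVP in the gas phase that comes to 33.1 kcal/mol. Then I note a reaction energy in electronic energy between the separate, relaxed molecules of the two sides at ωB97M-V/def2-TZVP//B3LYP-D3(BJ)/def2-SVP in the gas phase that comes to 28.7 kcal/mol. The list closes with a reaction energy in electronic energy between the separate, relaxed molecules of the two sides at ωB97X-D/def2-TZVP//B3LYP-D3(BJ)/def2-SVP in the gas phase that comes to 28.2 kcal/mol.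

Back to the saddle point and my last question. I measure each barrier from the level of the optimisation, one level at a time, and again in the order I used above. I take the change of basis set to begin with: set against B3LYP-D3(BJ)/def2-SVP, B3LYP-D3(BJ)/6-31G(d)//B3LYP-D3(BJ)/def2-SVP lowers the barrier, counted from the reactant at its lowest located minimum, by 1.3 kcal/mol, both in electronic energy in the gas phase. Now the group that shares a basis set, and its first method: set against B3LYP-D3(BJ)/def2-SVP, PBE0-D3(BJ)/def2-TZVP//B3LYP-D3(BJ)/def2-SVP raises the barrier, counted from the reactant at its lowest located minimum, by 6.4 kcal/mol, both in electronic energy in the gas phase. I move to the second method of the group: set against B3LYP-D3(BJ)/def2-SVP, ωB97M-V/def2-TZVP//B3LYP-D3(BJ)/def2-SVP raises the barrier, counted from the reactant at its lowest located minimum, by 7.9 kcal/mol, both in electronic energy in the gas phase. One level remains: set against B3LYP-D3(BJ)/def2-SVP, ωB97X-D/def2-TZVP//B3LYP-D3(BJ)/def2-SVP raises the barrier, counted from the reactant at its lowest located minimum, by 8.1 kcal/mol, both in electronic energy in the gas phase.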